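One bond has to be made and one broken in `COc1ccc([N+:9]([BH3-:6])=[C:1](C)C)cc1>>COc1ccc([N:9]([BH2:6])[CH:1](C)C)cc1`. H6-C1 forms. B6-H6 breaks, and the hydrogen H6 passes from boron B6 to carbon C1. Reactant and product are isomers, each neutral overall. In the reactant, B6 bears three hydrogens, H6 among them, and is singly bonded to nitrogen N9. The drawing gives B6 a formal negative charge and N9 a formal positive charge. N9 is doubly bonded to C1 and singly bonded to a benzene ring, which carries a methoxy group in the para position to N9. C1 bears two methyl groups. B6 and C1 are both bonded to N9, so H6 moves between two neighbours of the same nitrogen. In the same step, C1-N9 drops to a single bond. In the product, C1 bears the former H6, B6 bears two hydrogens, and B6 and N9 carry no formal charge.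

57 reactions that we have computed ourselves make up a card (the numbers of one class's reactions, counted together) of this reaction's class: each is, as drawn, a hydride shift from boron to carbon in the Lewis adduct of a borane and an imine; these reactions all start from the adduct of borane, dimethylborane, or another borane with a hydrogen on boron, and the N-methylimine of cyclobutanone, an imine of formaldehyde, an imine of acetone, or an N-methyl ketimine with two identical carbon groups on the imine carbon, and have their barrier counted from that adduct, not from the free reactants. Energies are electronic energies at ωB97M-V/def2-TZVP//B3LYP-D3(BJ)/def2-SVP in the gas phase; a barrier counts from the minimum at the reactant end of the path. The card's barriers: median 25.1 kcal/mol; eight in ten from 20.9 kcal/mol to 28.8 kcal/mol. With each member left out in turn, the median of the others misses its barrier by 2.6 kcal/mol on the mean and comes within two kcal/mol for 49% of them. Estimated from the other members alone, this reaction's barrier is 25.0 kcal/mol. This reaction's own calculation finds a barrier of 25.6 kcal/mol. That lies inside the span of the card's middle eight tenths. The estimate missed by 0.6 kcal/mol, too low; that is smaller than the card's mean error of 2.6 kcal/mol. At the saddle point, for H6-C1 the card's middle eight tenths run from 1.88 Å to 1.99 Å, the card's estimate is 1.92 Å, the calculated length 1.93 Å; for B6-H6 the card's middle eight tenths run from 1.25 Å to 1.27 Å, the card's estimate is 1.26 Å, the calculated length 1.26 Å.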